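Notes to self on this step: `C1C([C@H](C)[C@@]2(C)[CH2:9][C@@H]([C@@H](C)C(=O)OCC)C(=O)C=C2C=1)=O.C1(=O)[N:8]([O:3])C(c2ccccc21)=O>>O=C1C=CC2[C@](C)([CH:9][C@H](C(=O)C=2)[C@@H](C)C(=O)OCC)[C@H]1C.c1ccc2C([N:8](C(=O)c2c1)[OH:3])=O`.

The forecaster reasoned that the oxygen-centred radical of the phthalimide oxyl would remove H9 from the ring methylene C9. The forecaster was shown the drawings, the changing bonds, the method and the questions, but no number. As drawn, the step is a hydrogen atom transfer to the phthalimide N-oxyl radical.

The forecaster judged that C9 lay between the quaternary ring-fusion carbon and the tertiary carbon alpha to the ketone. It reasoned that C9 was neither allylic nor alpha to a carbonyl. It concluded that the new radical would be an ordinary secondary alkyl radical with no real delocalisation into the dienone or the ketone. The forecaster thought that the C9-H9 bond would be strong. It expected the oxygen-hydrogen bond of the hydroxy imide to be clearly weaker. The forecaster concluded that the step should be clearly uphill. It expected the electrophilic oxyl to gain some polar help from partial positive charge at C9. It thought that the nearby ketone and ester groups would reduce that help. It also expected the neighbouring quaternary centre and its methyl group to hinder the approach a little. For the free energy, it expected the loss of zero-point energy in the stretching mode to lower the barrier. It expected the tightening of the two partners to raise the free energy. It judged that these two effects would roughly cancel. The forecaster reasoned that an uphill step should have a late transition state. It pictured C9-H9 as clearly stretched and H9-O3 as forming.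

The origin of the geometries and energies is a neural network potential, OrbMol v2. The potential mimics ωB97M-V/def2-TZVPD. The electronic energies were corrected by a small network trained on similar steps at the potential's target DFT level. For what comes next, barriers count from the complex of the two partners, as gas-phase free energy (low modes treated after Grimme, 298 K, 1 atm).

The balance of the step is a reaction energy of 17.0 kcal/mol from one end of the path to the other, where the products stay together as one complex. For the height of the step, the computation yields a barrier that comes to 24.8 kcal/mol. The blind forecast of 18.0 kcal/mol for the barrier was 6.8 kcal/mol too low. A single arrangement and conformer of the partners was followed, and a lower one may exist.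

Now the lengths. On the oxyl side, the optimised structures show N8-O3 of length 1.25 Å in the path's first minimum, then N8-O3 measuring 1.33 Å at the saddle, then N8-O3 measuring 1.37 Å at the product end. On the carbon side, the reactant has C9-H9 of length 1.09 Å at the reactant end. The saddle point has a C9-H9 separation of 1.37 Å. The forecast of 1.33 Å for C9-H9 ended up 0.04 Å too short.

Over on the oxygen, the product has H9-O3 of length 0.98 Å at the path's end. The saddle point shows H9-O3 of length 1.21 Å. The guess of 1.22 Å for H9-O3 ended up 0.01 Å too long. The correction enters the electronic energy only, and the thermal terms are the potential's own.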